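I start with what the forecaster could see. It had the two drawn structures, the list of bonds that change, the method and the medium. It had no energy, no length and no bond order from the calculation.

I read the same structures. The reactant is `NO[C@@H](N)CO` and the product is `NOC[C@@H](N)O`. With labels the whole step is `N[O:2][C@@H:5](N)[CH2:1][OH:9]>>N[O:2][CH2:1][C@@H:5](N)[OH:9]`. C5 carries an amino group and the aminooxy oxygen O2. Its neighbour C1 is a methylene carbon with the hydroxyl oxygen O9. In the product the two oxygens have changed places. C5-O2 breaks and C1-O9 breaks. C1-O2 forms and C5-O9 forms. No atom leaves and none arrives. The reacting atoms C1, O2, C5 and O9 form a ring of four atoms at the transition state.

Now the forecaster's reasoning, kept short. The forecaster pictured both oxygens bridging the two carbons in one motion. It reasoned that four strong carbon-oxygen bonds would be partly made or partly broken together, so the cost should be very high for a thermal step. The forecaster thought the amino group on C5 would ease the stretching of C5-O2 through its nitrogen lone pair. It reasoned that C1 would get no such help, so the bridging oxygens would have to keep bonding to both carbons. From these points the forecaster argued toward its number for the barrier. The forecaster assumed that reactant and product would lie close in energy, since the amino group stays on C5 in both. The transition state should then be roughly symmetric between the two ends, and its position was guessed as central. The forming C1-O2 was expected to be a little longer than the breaking C5-O2.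

I turn to geometry. The bond from O2 to the methylene carbon is the one I ask about now. The optimised saddle point has C1-O2 at 1.97 Å at the transition state, on the way to C1-O2 at 1.42 Å at the product end of the path. The blind forecast of 2.05 Å for C1-O2 at the transition state was 0.08 Å too long, which counts as a hit.

Next, the bond that O2 gives up. It starts as C5-O2 at 1.43 Å at the reactant end of the path. At the saddle point I find C5-O2 at 2.37 Å at the transition state. For this distance, the forecast of 1.95 Å for C5-O2 was 0.42 Å too short.

The hydroxyl oxygen has its own pair of bonds. The calculation shows C5-O9 at 2.03 Å and C1-O9 at 1.81 Å.

How far has each bond come? I need a definition here: by bond order is meant the Wiberg bond order in the IAO basis, by charge the IAO charge, at B3LYP-D3(BJ)/def2-SVP. On the aminooxy side, C5-O2 has made 90% of its change in bond order at the transition state, and C1-O2 has made 35% of its change in bond order. On the hydroxyl side, C1-O9 has made 53% of its change in bond order, and C5-O9 has made 28% of its change in bond order. As for the sequence, along the path C1-O2 lags behind C5-O2. For the four bonds as a set I note a synchronicity of 0.74 at the transition state. The path runs in one stage. O2 is the atom I check for charge. It goes from O2 with a charge of -0.35 e at the reactant end of the path to O2 with a charge of -0.55 e at the transition state. Over all four bonds, the four forming and breaking bonds have made 52% of their change in bond order on average. On where the saddle point lies: the blind forecast that the transition state would be central holds: this is a central transition state.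

The energies remain. A convention before them: the level is ωB97M-V/def2-TZVP//B3LYP-D3(BJ)/def2-SVP in the gas phase and the energies are given in electronic energy, unless something else is named; a barrier is counted from the minimum at the reactant end of the path. The two ends of the path are separated by a 2.2 kcal/mol reaction energy in electronic energy between the minima at the two ends of the path at ωB97M-V/def2-TZVP//B3LYP-D3(BJ)/def2-SVP in the gas phase. How high is the climb? The computed path has a barrier of 75.9 kcal/mol in electronic energy above the minimum at the reactant end of the path at ωB97M-V/def2-TZVP//B3LYP-D3(BJ)/def2-SVP in the gas phase. The blind forecast of 52.0 kcal/mol for the barrier in electronic energy above the minimum at the reactant end of the path at ωB97M-V/def2-TZVP//B3LYP-D3(BJ)/def2-SVP in the gas phase was 23.9 kcal/mol too low.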